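`Clc1ccc([C@H:6]2[CH:7]=[CH:5][O:3]2)cc1`

The para-chlorophenyl group stands on C6, and apart from hydrogen it is the only substituent on the reacting atoms. Its chlorine stands para to that attachment, on a carbon of the benzene ring that takes no part in the bond changes. C6 also carries one hydrogen and is bonded to O3 and C7; it is a saturated carbon and a stereocentre, with its configuration defined in the drawing. C7 and C5 carry one hydrogen each and are joined by a double bond, and C5 is also bonded to O3.

The whole reactant is `Clc1ccc([C@H:6]2[CH:7]=[CH:5][O:3]2)cc1`, a neutral molecule. Its small ring has four members, three carbons and one oxygen, and the benzene ring hangs from that ring as a substituent.

The reaction is drawn as a single step in which O3-C6 breaks and the small ring opens. In that same step O3-C5 rises to a double bond, C7-C6 rises to a double bond, and C5-C7 drops to a single bond. Every atom of the reactant stays in the molecule, so the product is an isomer of it.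

That product is `Clc1ccc(/[CH:6]=[CH:7]\[CH:5]=[O:3])cc1`, an open-chain unsaturated aldehyde. C5 is now the aldehyde carbon, with O3 as its carbonyl oxygen and its one hydrogen still in place. C7 is the middle carbon of the chain and keeps its hydrogen. C6 stands at the other end of the chain, still bearing its hydrogen and the para-chlorophenyl group, and it is now a doubly bonded carbon. As drawn, the aryl group and C5 stand on the same side of the C7-C6 double bond. The chlorine keeps its para position on the benzene ring.

As drawn, this reaction is a four-electron ring opening of a 2H-oxete; a card of that class is counted over 30 such reactions that we have computed ourselves, each with a path that joins its two ends; all of them are computed here along the path that forms the new stereogenic double bond in the (Z) form, and have an aryl or hetaryl group as their varied group. A barrier counts from the minimum at the reactant end of the path; all energies are electronic, at ωB97M-V/def2-TZVP//B3LYP-D3(BJ)/def2-SVP in the gas phase. The card's barriers have a median of 29.4 kcal/mol; eight of ten lie between 26.4 kcal/mol and 31.3 kcal/mol. How far such an estimate carries, the members show: left out in turn and given the median of the others, they are missed by 1.8 kcal/mol on the mean; for 53% of them the estimate lies within two kcal/mol. The card's estimate for this reaction, made without it, comes to 29.5 kcal/mol. Computed for this reaction itself, the barrier is 29.3 kcal/mol. Among the card's barriers this one lies inside the span that holds eight of ten. The estimate came out 0.2 kcal/mol too high, a miss smaller than the card's mean error of 1.8 kcal/mol. At the saddle point, O3-C6: between 2.04 Å and 2.08 Å in eight of ten of the card's reactions, 2.06 Å by the card's estimate, 2.08 Å in the calculation. As judged by how far its bonds have changed, the saddle point is central.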